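`NC(=O)[C@@H:1]([C:8]#[CH:7])[O:5][CH:2]=[CH2:4]`

Look at the ring of atoms in which the bonds change, and trace it with me: C1, O5, C2, C4, C7, C8, and back to C1. At the saddle point these reacting atoms form a ring of six, with the amide carbonyl s-cis to the forming C1-C8 double bond. The starting molecule is `NC(=O)[C@@H:1]([C:8]#[CH:7])[O:5][CH:2]=[CH2:4]`. You see that C1 carries the amide group, the alkyne arm that begins at C8, and the oxygen O5, which in turn holds the vinyl group made of C2 and C4.

What has to happen to reach `NC(=O)[CH:1]=[C:8]=[CH:7][CH2:4][CH:2]=[O:5]`? The terminal vinyl carbon meets the terminal alkyne carbon, and C4-C7 forms. At the other side of the ring, O5-C1 breaks. The four bonds in between change their order. C2-O5 rises to a double bond and gives the aldehyde. C4-C2 drops to a single bond. C1-C8 rises to a double bond. C8-C7, a triple bond at the start, is a double bond in the product, so C1, C8 and C7 end as an allene that still carries the amide group at C1. One bond forms and one bond breaks; you can read all of that off the drawings.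

The drawings say nothing about the height of the climb. How high is it, and how far does the answer depend on the level that is asked? What does each of the other levels make of the same step? Before any energy, a word on conventions: the level is B3LYP-D3(BJ)/def2-SVP in the gas phase and the energies are given in electronic energy, unless something else is named; a barrier is counted from the reactant at its lowest located minimum. The saddle point and the minima on both sides were optimised there, and every other level is a single point on those structures.

Now the barriers, one level after another, the basis sets of the one family and then the other functional: keeping the structures of the saddle point and of the minima on both sides as B3LYP-D3(BJ)/def2-SVP gave them, the barrier in electronic energy above the reactant at its lowest located minimum in the gas phase is 26.9 kcal/mol at B3LYP-D3(BJ)/def2-SVP, 24.4 kcal/mol at B3LYP-D3(BJ)/6-31G(d), 26.1 kcal/mol at B3LYP-D3(BJ)/def2-TZVP and 29.3 kcal/mol at PBE0-D3(BJ)/def2-SVP.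

And the reaction energies? For the geometry's own level the computed value is a -30.6 kcal/mol reaction energy in electronic energy between the separate, relaxed molecules of the two sides at B3LYP-D3(BJ)/def2-SVP in the gas phase. The next level yields a -32.3 kcal/mol reaction energy in electronic energy between the separate, relaxed molecules of the two sides at B3LYP-D3(BJ)/6-31G(d)//B3LYP-D3(BJ)/def2-SVP in the gas phase. With the third you have a -29.7 kcal/mol reaction energy in electronic energy between the separate, relaxed molecules of the two sides at B3LYP-D3(BJ)/def2-TZVP//B3LYP-D3(BJ)/def2-SVP in the gas phase. The fourth returns a -32.1 kcal/mol reaction energy in electronic energy between the separate, relaxed molecules of the two sides at PBE0-D3(BJ)/def2-SVP//B3LYP-D3(BJ)/def2-SVP in the gas phase.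

Which way does each shift of the barrier go against the geometry's own level? Take them in the same order. In electronic energy in the gas phase, the change from B3LYP-D3(BJ)/def2-SVP to B3LYP-D3(BJ)/6-31G(d)//B3LYP-D3(BJ)/def2-SVP lowers the barrier, counted from the reactant at its lowest located minimum, by 2.5 kcal/mol. In electronic energy in the gas phase, the change from B3LYP-D3(BJ)/def2-SVP to B3LYP-D3(BJ)/def2-TZVP//B3LYP-D3(BJ)/def2-SVP moves the barrier, counted from the reactant at its lowest located minimum, by 0.8 kcal/mol, which counts as about the same. In electronic energy in the gas phase, the change from B3LYP-D3(BJ)/def2-SVP to PBE0-D3(BJ)/def2-SVP//B3LYP-D3(BJ)/def2-SVP raises the barrier, counted from the reactant at its lowest located minimum, by 2.4 kcal/mol.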